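`N#Cc1cccc([C@H:3]([CH:9]=[CH2:7])[O:2][C:6]#[N:8])c1`

I trace the ring of atoms in which the bonds change. O2, C3, C9, C7, N8, C6, and back to O2. At the saddle point these reacting atoms form a ring of six.

The starting molecule is `N#Cc1cccc([C@H:3]([CH:9]=[CH2:7])[O:2][C:6]#[N:8])c1`. C3 carries the aryl ring, the vinyl group and the cyanate oxygen O2. The nitrogen N8 is the open end of the cyanate. C7 is the open end of the vinyl group. I join those two ends.

N8-C7 forms. O2-C3 breaks. That leaves four bonds to redraw. C3-C9 rises to a double bond. C9-C7 drops to a single bond. C6-O2 rises to a double bond. In the cyanate, the triple bond becomes a double bond. I write the result: `N#Cc1cccc(/[CH:3]=[CH:9]\[CH2:7][N:8]=[C:6]=[O:2])c1`. An isocyanate now hangs on the methylene C7, and the alkene is joined to the aryl ring.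

That is the step. One bond made, one bond cut, inside one ring of reacting atoms.

Now I need an energy, and an energy needs a convention. I fix it here: what follows is electronic energy at B3LYP-D3(BJ)/def2-SVP in the gas phase wherever nothing else is named, with each barrier counted from the reactant at its lowest located minimum. All structures along this step were optimised at B3LYP-D3(BJ)/def2-SVP, and every other level is a single point on those structures.

What is open? How high is the barrier at the level of the geometries? What do the two other levels give for the same saddle point and the same minima? And what does each give for the reaction energy?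

I begin with the barriers. In the calculation, with the saddle point and the minima on both sides kept as optimised at B3LYP-D3(BJ)/def2-SVP, the barrier in electronic energy above the reactant at its lowest located minimum in the gas phase comes to 12.8 kcal/mol at B3LYP-D3(BJ)/def2-SVP, 10.7 kcal/mol at B3LYP-D3(BJ)/def2-TZVP and 20.6 kcal/mol at M06-2X/def2-TZVP.

Then the reaction energies. For the geometries' own level I get a reaction energy in electronic energy between the separate, relaxed molecules of the two sides at B3LYP-D3(BJ)/def2-SVP in the gas phase that comes to -33.7 kcal/mol. Next I note a reaction energy in electronic energy between the separate, relaxed molecules of the two sides at B3LYP-D3(BJ)/def2-TZVP//B3LYP-D3(BJ)/def2-SVP in the gas phase that comes to -31.7 kcal/mol. The third entry is a reaction energy in electronic energy between the separate, relaxed molecules of the two sides at M06-2X/def2-TZVP//B3LYP-D3(BJ)/def2-SVP in the gas phase that comes to -27.4 kcal/mol.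

Now the shifts in the barrier, against the level of the geometries. For the one, going from B3LYP-D3(BJ)/def2-SVP to B3LYP-D3(BJ)/def2-TZVP//B3LYP-D3(BJ)/def2-SVP, in electronic energy in the gas phase, lowers the barrier, counted from the reactant at its lowest located minimum, by 2.0 kcal/mol. For the other, going from B3LYP-D3(BJ)/def2-SVP to M06-2X/def2-TZVP//B3LYP-D3(BJ)/def2-SVP, in electronic energy in the gas phase, raises the barrier, counted from the reactant at its lowest located minimum, by 7.8 kcal/mol.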